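I take the forecaster's place and look at what it saw: `c1c([C@@H](O)[C@@H]2c3cc(O)c(O)cc3CC[N:6](C2)CCC[CH2:2][Br:5])cc(OC)c(OC)c1OC>>c12cc(O)c(O)cc2CC[N+:6]2(C[C@@H]1[C@@H](c1cc(c(c(c1)OC)OC)OC)O)CCC[CH2:2]2.[Br-:5]`. The drawing shows a ring closure in which an amine displaces bromide from its own chain. The forecaster reasoned that two neutral ends would give a cation and an anion. It reasoned that the barrier would be paid largely through electrostatics. It pictured a late transition state with ion-pair character. It expected the carbon-bromine bond to be well stretched there.

I write down the two changes as drawn. N6-C2 forms. C2-Br5 breaks.

The forecaster reasoned that the tether would hold the nucleophile near the carbon. It expected some angular cost from a five-membered closure, which could not reach a linear line of nitrogen, carbon and bromine. It judged N6 a fairly strong nucleophile. It judged C2 open to attack as a primary carbon. It thought a hydroxyl group elsewhere in the molecule might help the departing bromide. From all this it guessed a single figure for the barrier. It guessed one length for N6-C2 and one for C2-Br5 in the transition structure, both in keeping with that late picture.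

I commit those guesses to memory. Now I turn to the calculation. OrbMol v2 (a neural network potential) yielded geometries and energies. Gas-phase electronic energy is meant, measured from the reactant-side minimum, where nothing else is named.

I want the height of the climb. The calculation arrives at a barrier that comes to 20.8 kcal/mol. The blind forecast of 24.0 kcal/mol for the barrier came out 3.2 kcal/mol too high. For the step as a whole I note a reaction energy that comes to -6.3 kcal/mol from start to end of the path, where the products remain together as an ion pair. The path was traced from one starting conformer.

I go to the bonds now, and I take the breaking one. Bond orders are Wiberg's, from GFN2-xTB. The reactant has a C2-Br5 distance of 1.96 Å at the start of the path. The computed saddle point shows C2-Br5 at 2.53 Å in the transition state. I add a bond order of 0.55 for C2-Br5. The guess of 2.60 Å for C2-Br5 proved 0.07 Å too long.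

One bond remains for me, the new one. I look at the product and find N6-C2 of length 1.54 Å at the path's product end. I look at the saddle point again and read a bond order of 0.31 for N6-C2 at the saddle point. The same structure has N6-C2 of length 2.13 Å in the transition state. The guess of 2.05 Å for N6-C2 lay 0.08 Å too short. Both the lengths and the bond orders put the transition state earlier than the forecaster pictured. The potential was trained to match ωB97M-V with def2-TZVPD.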